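Silicon with three methyl groups, a methylene carbon, a ketone carbonyl, and a benzene ring with a cyano group para to that carbonyl: these are the groups on or next to the reacting atoms in `C[Si:9](C)(C)[CH2:2][C:4](c1ccc(C#N)cc1)=[O:5]>>C[Si:9](C)(C)[O:5][C:4](c1ccc(C#N)cc1)=[CH2:2]`. The step drawn here, read from left to right, is a 1,3-shift of a silyl group from carbon to oxygen.

Take the reactant atom by atom. Si9 carries its three methyl groups and one further bond, to the methylene carbon C2. C2 bears two hydrogens and is bonded to both Si9 and the carbonyl carbon C4. C4 is doubly bonded to O5 and holds the aryl ring as its third substituent. O5 is the end of the chain Si9, C2, C4, O5, and in the drawing its one neighbour is C4. The cyano group stands on the ring carbon para to the ring carbon attached to C4. Both sides of the drawing are neutral molecules, and the product is an isomer of the reactant.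

Four bonds change between the two drawings. Si9-C2 breaks and Si9-O5 forms. C2-C4 rises to a double bond. C4-O5 drops to a single bond. The three methyl groups stay on silicon, the aryl ring stays on C4, and the cyano group is untouched.

The product, `[CH2:2]=[C:4]([O:5][Si:9](C)(C)C)c1ccc(C#N)cc1`, is a silyl enol ether with a terminal methylene: C2 now holds its two hydrogens and its double bond to C4, and C4 carries the aryl ring and O5, which bears the silicon.

On geometries from B3LYP-D3(BJ)/def2-SVP throughout: electronic energies in the gas phase, with barriers from the reactant at its lowest located minimum. The barrier of this step: 34.0 kcal/mol at B3LYP-D3(BJ)/def2-SVP; 30.5 kcal/mol at ωB97M-V/def2-TZVP; the move, -3.5 kcal/mol. Eight of ten of the 118 steps of its class computed alike show a move between -4.1 kcal/mol and -2.7 kcal/mol, with a median of -3.5 kcal/mol: this step lies inside that span. The barrier at B3LYP-D3(BJ)/def2-SVP with the class's median added came within 0.8 kcal/mol of the barrier at ωB97M-V/def2-TZVP in eight of ten or more of these steps: allow for as much on a next step of the class. For this step too the sum came within the allowance: 30.5 kcal/mol, 0.0 kcal/mol from its barrier at ωB97M-V/def2-TZVP; without the median added the miss is 3.5 kcal/mol; this step is itself among the 118 steps counted.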